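Which bonds change when this beta-lactone gives off carbon dioxide, and what barrier does the step have in two kinds of calculation?

Let us start with the drawing and with the groups that sit on the reacting atoms: `CC[C@@:7]1(C=O)[CH2:8][C:2](=O)[O:6]1>>CC[C:7](C=O)=[CH2:8].O=[C:2]=[O:6]`.

As drawn, from left to right, this step is a loss of carbon dioxide from a beta-lactone ([2+2] cycloreversion to an alkene).

Take the reactant, `CC[C@@:7]1(C=O)[CH2:8][C:2](=O)[O:6]1`, atom by atom. It holds a four-membered ring made of C7, C8, C2 and O6. C7 carries no hydrogen: its four bonds go to O6, to C8, to an ethyl group and to a formyl group, and it is the one stereocentre of the molecule, with its configuration drawn. The formyl carbon stands outside the ring, directly on C7. C8 is a ring methylene with two hydrogens, placed between C7 and C2. C2 is the carbonyl carbon of the lactone: it bears a doubly bonded oxygen outside the ring, and its two ring bonds go to C8 and O6. O6 is the ring oxygen, joined to C2 and to C7.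

Now the changes. Two bonds break, C8-C2 and C7-O6, and these two share no atom, as they lie on opposite sides of the ring. The ring therefore comes apart into two molecules. In `[CH2:8]=[C:7](C=O)CC`, C8-C7 rises to a double bond; C8 is now a terminal methylene, C7 bears the ethyl and formyl groups, and the stereocentre is gone. In `O=[C:2]=[O:6]`, O6-C2 rises to a double bond, and C2 bears two doubly bonded oxygens.

Barriers from the reactant at its lowest located minimum, in electronic energy, in the gas phase, on geometries optimised at B3LYP-D3(BJ)/def2-SVP.

This step's barrier reads 42.4 kcal/mol at M06-2X/def2-TZVP and 41.4 kcal/mol at ωB97M-V/def2-TZVP, a move by -1.0 kcal/mol.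

For that change the class's median is -0.6 kcal/mol over 167 steps computed alike; eight of ten lie between -1.2 kcal/mol and 0.0 kcal/mol; this step lies inside that span.

For a next step of this class computed alike: add the class's median to the barrier at M06-2X/def2-TZVP and allow for 0.6 kcal/mol: in eight of ten or more of these steps the sum lay that near the barrier at ωB97M-V/def2-TZVP.

On this step itself 42.4 kcal/mol with the median added gives 41.8 kcal/mol, 0.4 kcal/mol from the 41.4 kcal/mol at ωB97M-V/def2-TZVP: within that allowance; with nothing added the two barriers lie 1.0 kcal/mol apart; this step is one of the 167 steps counted.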